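A: In `CCC(=O)c1cccc(-[n:6]2[n:3][n:7][c:8](C)[n:4]2)c1` the aryl ring, with its propanoyl group, sits on N6, and the methyl group sits on C8.

B: And the step as drawn?

A: `CCC(=O)c1cccc(-[n:6]2[n:3][n:7][c:8](C)[n:4]2)c1>>CCC(=O)c1cccc([N-:6][N+:4]#[C:8]C)c1.[N:3]#[N:7]` As drawn, from left to right, this step is a loss of dinitrogen from a 2,5-disubstituted tetrazole to a nitrile imine.

B: Which bonds go?

A: C8-N7 and N6-N3 break. N3 and N7 leave as `N#N`, and N6, N4 and C8 stay in `C[C:8]#[N+:4][N-:6]c1cccc(C(=O)CC)c1`, with the aryl ring on N6 and the methyl group on C8.

B: What should one expect from the structures alone?

A: The forecaster reasoned that the product pair should lie well above the reactant in electronic energy. With so uphill a step a late transition state would be expected. Both breaking bonds should already be long there.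

B: Would the two bonds go in step?

A: The forecaster argued that N6-N3 should be the weaker bond and should stretch first. It expected C8-N7 to follow, as a stronger bond held until the dinitrogen was nearly formed. It pictured a single concerted motion through one transition state, with no plateau.

B: And the barrier?

A: The forecaster reasoned that the propanoyl group should barely perturb it. It guessed a figure for the barrier from the structures alone.

B: Now the calculation. What are its terms?

A: Unless something else is named, an energy here is an electronic energy at B3LYP-D3(BJ)/def2-SVP in the gas phase, and a barrier is counted from the minimum at the reactant end of the path. By bond order is meant the Wiberg bond order in the IAO basis, by charge the IAO charge.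

B: Then along the path. Where do C8-N7 and N6-N3 stand near the start of the stretch?

A: 1% into the stretch of the path in which the bonds change, the electronic energy at B3LYP-D3(BJ)/def2-SVP in the gas phase stands at 10.3 kcal/mol above the minimum at the reactant end of the path; C8-N7 is 1.37 Å long (bond order 1.28), N6-N3 is 1.42 Å long (1.17).

B: Where does the transition state lie?

A: The transition state comes at 59% of the stretch of the path in which the bonds change. The blind forecast that the transition state would be late holds: the two breaking bonds have made 67% of their change in bond order at the transition state, on average: by that measure (under 40% early, over 60% late) it is late; where it lies on the way, in per cent of the stretch, is another measure.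

B: How high is the barrier?

A: The calculation gives a barrier of 45.6 kcal/mol in electronic energy above the minimum at the reactant end of the path at ωB97M-V/def2-TZVP//B3LYP-D3(BJ)/def2-SVP in the gas phase. The path itself shows a barrier of 38.2 kcal/mol in electronic energy above the minimum at the reactant end of the path at B3LYP-D3(BJ)/def2-SVP in the gas phase. The blind forecast of 38.0 kcal/mol for the barrier in electronic energy above the minimum at the reactant end of the path at B3LYP-D3(BJ)/def2-SVP in the gas phase lies 0.2 kcal/mol under the calculated value and counts as a hit.

B: Do N6-N3 and C8-N7 change together or one after the other?

A: N6-N3 is half changed at 32% of the stretch of the path in which the bonds change, and C8-N7 is half changed at 54% of that stretch. The blind forecast that N6-N3 would change before C8-N7 along the path holds: along the path C8-N7 lags behind N6-N3. Concerning the shape of the path, the forecast that the path would run in one stage holds: along the path the bonds change in one stage.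

B: Where do C8-N7 and N6-N3 stand toward the close of the stretch?

A: 99% into the stretch of the path in which the bonds change, the electronic energy at B3LYP-D3(BJ)/def2-SVP in the gas phase stands at 25.0 kcal/mol above the minimum at the reactant end of the path; C8-N7 is 2.44 Å long (bond order 0.07), N6-N3 is 2.49 Å long (0.07). The point at 99% of that stretch is not the path's end: its energy stands 8.3 kcal/mol above the minimum at the product end of the path. The step carries a 16.7 kcal/mol reaction energy in electronic energy between the minima at the two ends of the path at B3LYP-D3(BJ)/def2-SVP in the gas phase.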